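Which groups stand at the reacting atoms of `O=C[c:7]1[cH:9][cH:6]o[cH:3]1.c1coc([CH:1]=[O:4])n1>>O=C[C:7]1=[CH:9][C@H:6]2O[C@@H:3]1[C@@H:1](c1ncco1)[O:4]2`? A formyl group sits on C7, the ring neighbour of C3. The furan oxygen joins C3 to C6, and C6 bears only hydrogen. On the other partner, C1 is an aldehyde carbon that carries the oxazole ring, and O4 is its oxygen.

What kind of step is this? As drawn, from left to right, this step is a hetero-Diels-Alder reaction of a diene with a heterodienophile. C3-C1 and C6-O4 form, C1-O4 drops to a single bond, and C7-C9 rises to a double bond. At the transition state the reacting atoms form a ring of six atoms, on the endo path.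

What would the structures lead one to expect? The forecaster reasoned that the furan ring would give up costly stabilisation. It expected the formyl group on C7 to weaken the ring as an electron donor. The forecaster thought the carbonyl pi bond at C1 strong and polarized. The forecaster concluded that both partners should be poorly suited to this step. For the reaction energy, the forecaster reasoned that the new sigma bonds should pay for the lost pi bonds. It expected the lost ring stabilisation and the bridged bicycle to take back a share of that gain. A net release of energy was still expected.

How high is the barrier? Energies are given in electronic energy at ωB97M-V/def2-TZVP//B3LYP-D3(BJ)/def2-SVP in the gas phase and a barrier is counted from the separated molecules, unless something else is named. The calculation finds a 23.3 kcal/mol barrier at ωB97M-V/def2-TZVP//B3LYP-D3(BJ)/def2-SVP in the gas phase, in electronic energy, above the separated molecules. The blind forecast of 31.0 kcal/mol for the barrier in electronic energy above the separated molecules at ωB97M-V/def2-TZVP//B3LYP-D3(BJ)/def2-SVP in the gas phase came out 7.7 kcal/mol too high.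

What does the kind of energy do to that number? With zero-point energy, the climb stands at a 24.7 kcal/mol barrier at ωB97M-V/def2-TZVP//B3LYP-D3(BJ)/def2-SVP in the gas phase, in electronic energy with zero-point energy, above the separated molecules. The enthalpy of activation is the difference in enthalpy between the saddle point and the separated molecules. Its computed value is a 24.0 kcal/mol barrier at ωB97M-V/def2-TZVP//B3LYP-D3(BJ)/def2-SVP in the gas phase, in enthalpy, above the separated molecules. Free energy comes next, with a 38.0 kcal/mol barrier at ωB97M-V/def2-TZVP//B3LYP-D3(BJ)/def2-SVP in the gas phase, in free energy (harmonic, 1 atm), above the separated molecules. The low modes after Grimme give a 38.7 kcal/mol barrier at ωB97M-V/def2-TZVP//B3LYP-D3(BJ)/def2-SVP in the gas phase, in free energy (low modes after Grimme, 1 atm), above the separated molecules. The standard state remains, with a 36.8 kcal/mol barrier at ωB97M-V/def2-TZVP//B3LYP-D3(BJ)/def2-SVP in the gas phase, in free energy (low modes after Grimme, 1 M), above the separated molecules.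

What do other levels give on the same geometries? Keeping the structures of the saddle point and of the minima on both sides as B3LYP-D3(BJ)/def2-SVP gave them, the barrier in electronic energy above the separated molecules in the gas phase is 22.5 kcal/mol at B3LYP-D3(BJ)/def2-SVP, 20.8 kcal/mol at M06-2X/6-31G(d), 25.4 kcal/mol at ωB97X-D/6-311+G(d,p), 23.4 kcal/mol at ωB97X-D/def2-SVP and 23.3 kcal/mol at ωB97M-V/def2-TZVP.

What does a continuum medium do? For the polar medium, the barrier, counted from the separated molecules, moves by 0.6 kcal/mol on the way from the gas phase into the SMD (solvation model based on density) continuum model of acetonitrile, at B3LYP-D3(BJ)/def2-SVP, in electronic energy: the two values count as about the same. For the nonpolar medium, the barrier, counted from the separated molecules, moves by 0.1 kcal/mol on the way from the gas phase into the SMD (solvation model based on density) continuum model of toluene, at B3LYP-D3(BJ)/def2-SVP, in electronic energy: the two values count as about the same.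

Where does the step lead? The step has a reaction energy of 1.0 kcal/mol at ωB97M-V/def2-TZVP//B3LYP-D3(BJ)/def2-SVP in the gas phase, in electronic energy, between the separate, relaxed molecules of the two sides. The blind forecast of -6.0 kcal/mol for the reaction energy in electronic energy between the separate, relaxed molecules of the two sides at ωB97M-V/def2-TZVP//B3LYP-D3(BJ)/def2-SVP in the gas phase came out 7.0 kcal/mol too low. The path has a reaction energy of 4.4 kcal/mol at ωB97M-V/def2-TZVP//B3LYP-D3(BJ)/def2-SVP in the gas phase, in electronic energy, between the minima at the two ends of the path.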